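How high is the barrier to turning this molecule about the bond between its two aromatic halves? On the board we draw the molecule: `n1n2[c:2]([nH:4]c(cc2=O)C(F)(F)F)[c:1]([c:12]1[C:8]([F:7])(F)[F:9])-[c:11]1[c:6]2c(ccc[cH:5]2)cc[cH:3]1`. Both geometries and energies were obtained with OrbMol v2, a neural network potential. We read a naphthalene joined through C11 to C1 of a five-membered ring, and that ring is fused to a six-membered ring carrying a carbonyl and its own trifluoromethyl group. The moving part is the bond C1-C11, and both ends of the motion are drawn alike, with no bond formed or broken. The motion is a turn around the bond that joins two aromatic rings, through the flat form. Of the four atoms beside the axis, C6 belongs to a fused ring, C3 bears a hydrogen, C2 belongs to a fused ring and C12 bears a trifluoromethyl group. In the flat form C2 lines up with C3, and C12 with C6. The passage with C2 facing C6 was not computed.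

A forecaster saw only the drawing and the motion. The forecaster took C2 as almost a second ortho group, its ring nitrogen holding H4 back toward the naphthalene, and judged H3 a minor obstacle beside the peri hydrogen H5. At the start the two ring systems were expected to sit near square, as crowding on both sides left no reason to flatten and conjugation across the bond offered a weak reward, with fluorine and hydrogen contacts tipping them a little away from square. In the passage the forecaster saw the trifluoromethyl group running into H5, the worst pairing, while H4 met H3 at the same moment. The exterior angles of the five-membered ring seemed to help by splaying the substituents outward, and the trifluoromethyl group could rotate to let F7 and F9 straddle H5 while bonds bent out of plane. These reliefs looked partial, and the forecaster settled on a costly passage, dear for a biaryl of this kind yet short of fully tetra-ortho systems.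

Now we open the calculation and walk along the path. The potential mimics ωB97M-V/def2-TZVPD. In the form it leaves the twist of one ring against the other is about 65°, at the saddle point 6°, in the form it reaches about 65°. On the twist at the start the forecaster said 78°, which is about 13° too wide. The dihedral angle C2-C1-C11-C6 measures 171° at the saddle. Next we look at the two meeting points. At the transition state, where C2 meets C3, H4···H3 is down to 1.73 Å. Where C12 passes C6, F9···H5 closes to 2.03 Å at the saddle. Then we read the framework. C1-C11 is 1.48 Å in the form it leaves, 1.50 Å at the saddle point and 1.48 Å in the form it reaches. The angle C12-C1-C11 runs from 133° through 137° at the saddle to 133°. One last motion sits on the board. C12-C8 turns as well on the way, and the dihedral angle C1-C12-C8-F7 is 157° in the transition state.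

Now we come to the figure our question asked for. Barriers count from the first minimum, in gas-phase electronic energy. The calculation yields a barrier of 23.5 kcal/mol. The path was followed from one starting conformer. The end minus the start is 0.1 kcal/mol, too little to call one the lower. The forecast of 23.0 kcal/mol for the barrier ended up 0.5 kcal/mol too low.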